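Bonds to make and break in `CS[C:7]([O:9][CH2:1][CH:2]=[CH2:8])=[S:4]>>CS[C:7](=[O:9])[S:4][CH2:8][CH:2]=[CH2:1]`: S4-C8 has to form and O9-C1 has to break. The step drawn here, read from left to right, is a concerted [3,3] rearrangement of an O-allylic thiono compound to the S-allylic thiolo compound. In the reactant, `[CH2:8]=[CH:2][CH2:1][O:9][C:7](=[S:4])SC`, the carbon C7 carries a double bond to the sulfur S4, a methylthio group and the oxygen O9. O9 bears a three-carbon allyl chain that runs from the methylene C1 through C2, which carries one hydrogen, to the terminal methylene C8, with C2-C8 as its double bond. In the product, `[CH2:1]=[CH:2][CH2:8][S:4][C:7](=[O:9])SC`, C7-O9 rises to a double bond, S4-C7 drops to a single bond, C2-C8 drops to a single bond and C1-C2 rises to a double bond. S4 now bears the allyl chain through C8, and C1 is the new terminal methylene. At the saddle point the reacting atoms form a ring of six atoms, a boat. Barriers from the reactant at its lowest located minimum, in electronic energy, in the gas phase, on geometries optimised at B3LYP-D3(BJ)/def2-SVP. -1.6 kcal/mol: by so much this step's barrier moves from B3LYP/def2-SVP, 27.7 kcal/mol, to B3LYP-D3(BJ)/def2-SVP, 26.1 kcal/mol. The 201 steps of its class computed alike show -2.2 kcal/mol in the median for that change, eight of ten between -3.5 kcal/mol and -1.0 kcal/mol: this step lies inside that span. For a next step of this class computed alike, add the class's median to its barrier at B3LYP/def2-SVP and allow 1.3 kcal/mol either way for the barrier at B3LYP-D3(BJ)/def2-SVP: eight of ten or more of the counted steps lay inside. With nothing added this step's barriers at B3LYP/def2-SVP and at B3LYP-D3(BJ)/def2-SVP lie 1.6 kcal/mol apart; with the median added the sum reads 25.5 kcal/mol and misses by 0.6 kcal/mol: within the allowance. The 201 steps counted include this step.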